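Let us put the step on the board and read it from the left: `CC(=O)[N-:3]/[N+:2](C)=[N:1]/C.c1ccc([C:6]#[CH:5])nc1>>CC(=O)[N:3]1[N:2](C)[N:1](C)[CH:5]=[C:6]1c1ccccn1`. N3 carries the acetyl group and the formal negative charge. N2, in the middle, carries a methyl group and the formal positive charge, and N1 carries the other methyl group. On the alkyne, C5 is the terminal carbon with its hydrogen, and C6 carries the pyridine ring, joined through the ring carbon next to the ring nitrogen.

The step drawn here, read from left to right, is a 1,3-dipolar cycloaddition of an azimine to an alkyne.

Two bonds form, N1-C5 and N3-C6, and the reacting atoms close a ring of five atoms. N1-N2 drops to a single bond, and C5-C6 drops to a double bond. In the product, the acetyl group is still on N3 and the pyridine ring is still on C6.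

How high is the saddle point that joins these two ends? And when we quote that height, is there one number to quote, or several, depending on how we compute it?

For the whole discussion, energies are given in electronic energy at ωB97M-V/def2-TZVP//B3LYP-D3(BJ)/def2-SVP in the gas phase, unless something else is named, and a barrier is counted from the separated molecules. For this step the calculation finds a 12.3 kcal/mol barrier in electronic energy above the separated molecules at ωB97M-V/def2-TZVP//B3LYP-D3(BJ)/def2-SVP in the gas phase.

Now we hold the geometries still and change only the way the energy is evaluated. Side by side, the barrier in electronic energy above the separated molecules in the gas phase, always with the saddle point and the minima on both sides as optimised at B3LYP-D3(BJ)/def2-SVP, comes to 4.2 kcal/mol at B3LYP-D3(BJ)/def2-SVP, 9.5 kcal/mol at B3LYP-D3(BJ)/def2-TZVP, 12.9 kcal/mol at M06-2X/def2-TZVP, 7.9 kcal/mol at PBE0-D3(BJ)/def2-TZVP and 12.3 kcal/mol at ωB97M-V/def2-TZVP. How far does each of these sit from the number of the level that made the geometries? Here, set against B3LYP-D3(BJ)/def2-SVP, B3LYP-D3(BJ)/def2-TZVP//B3LYP-D3(BJ)/def2-SVP raises the barrier, counted from the separated molecules, by 5.2 kcal/mol, both in electronic energy in the gas phase. In the same way, set against B3LYP-D3(BJ)/def2-SVP, M06-2X/def2-TZVP//B3LYP-D3(BJ)/def2-SVP raises the barrier, counted from the separated molecules, by 8.7 kcal/mol, both in electronic energy in the gas phase. And set against B3LYP-D3(BJ)/def2-SVP, PBE0-D3(BJ)/def2-TZVP//B3LYP-D3(BJ)/def2-SVP raises the barrier, counted from the separated molecules, by 3.6 kcal/mol, both in electronic energy in the gas phase.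

That leaves the surroundings: what happens to the height once a continuum encloses the molecules? We have two solvents, with two continuum models each. Going from the gas phase to a conductor-like polarizable continuum model of acetonitrile at B3LYP-D3(BJ)/def2-SVP, in electronic energy, raises the barrier, counted from the separated molecules, by 4.4 kcal/mol. Staying with that solvent, going from the gas phase to the SMD (solvation model based on density) continuum model of acetonitrile at B3LYP-D3(BJ)/def2-SVP, in electronic energy, raises the barrier, counted from the separated molecules, by 3.7 kcal/mol. Turning to the other solvent, going from the gas phase to a conductor-like polarizable continuum model of toluene at B3LYP-D3(BJ)/def2-SVP, in electronic energy, raises the barrier, counted from the separated molecules, by 2.4 kcal/mol. With its second model, going from the gas phase to the SMD (solvation model based on density) continuum model of toluene at B3LYP-D3(BJ)/def2-SVP, in electronic energy, raises the barrier, counted from the separated molecules, by 1.5 kcal/mol.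

Last, where does the step lead? What separates the closed ring from the two starting molecules? The step ends with a reaction energy of -55.6 kcal/mol in electronic energy between the minima at the two ends of the path at ωB97M-V/def2-TZVP//B3LYP-D3(BJ)/def2-SVP in the gas phase. We also have a reaction energy of -54.1 kcal/mol in electronic energy between the minima at the two ends of the path at B3LYP-D3(BJ)/def2-SVP in the gas phase.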